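`[Cl:8][c:2]1cc(c[c:5]([Cl:9])[c:6]1-[n:7]1[n:3]c(CC)c2[c:4]1[n:1]c([nH]c2=O)Cc1cc(ccc1)O)Cl`

We begin with a five-membered pyrazole ring fused to a six-membered ring that carries a carbonyl, and a benzene ring with three chlorines joined to the pyrazole nitrogen N7 through C6. The six-membered ring also holds a hydroxybenzyl group, and the pyrazole ring holds an ethyl group.

`[Cl:8][c:2]1cc(c[c:5]([Cl:9])[c:6]1-[n:7]1[n:3]c(CC)c2[c:4]1[n:1]c([nH]c2=O)Cc1cc(ccc1)O)Cl`

We mark N7-C6 on the board as the moving part. Energies and geometries stem from a neural network potential, OrbMol v2. Around N7-C6, N3 is bare, C4 belongs to a fused ring, C2 bears a chlorine and C5 bears a chlorine. What happens here is a rotation around the bond linking two aromatic rings, by way of the flat form. In the flat form C4 lines up with C2, and N3 with C5. A turn in the opposite sense is equivalent in the drawing, as one ring is symmetric about the axis, and was not computed.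

The forecaster saw both chlorines beside C6 pushing into the edge of the core in any flat arrangement. The flanks of the core carried no hydrogens at the contact points, which reduced the bulk to pass, yet each chlorine met lone pairs on the core and paid an electrostatic penalty there. The five-membered ring splayed its outer angles and held the chlorines further from their neighbours than a biaryl of six-membered rings did, which pointed to a cheaper passage. Against this, the bond could stretch and the angles could bend only so far, and the C4 side looked the tighter, with the aryl ring tilting toward N3 for relief. With no competing conjugation, the forecaster placed the start near perpendicular, a little off from the asymmetry of the core. The barrier was judged moderate, as both chlorines had to cross at once.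

Now we put the calculation on the board. The potential imitates ωB97M-V with def2-TZVPD. How far does the ring turn? The twist about N7-C6 is about 75° at the start, 5° in the transition structure and about 85° at the end. For the twist at the start the guess stood at 80°, about 5° too wide. The torsion angle C4-N7-C6-C5 measures -177° in the transition state. What does the edge of the core meet in the passage? At the transition state, where C4 meets C2, N1···Cl8 is down to 2.80 Å. Where N3 passes C5, the nearest approach is N3···Cl9 at 2.72 Å. What gives way along the path? N7-C6 is 1.41 Å at the start, 1.44 Å at the saddle and 1.41 Å at the end. The angle N3-N7-C6 runs from 122° through 114° at the saddle point to 121°. What does the whole turn cost? The zero is the first minimum, with gas-phase electronic energy. The path crosses a 29.3 kcal/mol barrier. The barrier rests on a single starting conformer. The end minus the start is 0.6 kcal/mol, too little to call one the lower. The guess of 14.0 kcal/mol for the barrier came out 15.3 kcal/mol too low.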